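Study note, read off the drawing of `CC(=O)c1ccc(/[N:9]=[C:5](\C)[N-:2][N+:1]#[C:6]C)cc1>>CC(=O)c1ccc(-[n:9]2[c:6](C)[n:1][n:2][c:5]2C)cc1`: C6 carries a methyl group, C5 carries a second methyl group, and N9 carries a phenyl ring with an acetyl group para to it. The step drawn here, read from left to right, is a ring closure of an N-imidoyl nitrile imine to a 4H-1,2,4-triazole. On the left stands an open chain, neutral overall, with two formal charges side by side: N1 is positive and N2 is negative. N1 is triply bonded to C6, and that methyl-bearing carbon is one end of the reacting chain. N2 is singly bonded to C5, and C5 is doubly bonded to N9, so the nitrogen with the aryl ring is the other end. On the right stands a neutral molecule with no formal charges: a five-membered ring of three nitrogens and two carbons, with the aryl ring on one of the ring nitrogens. One new bond appears, C6-N9, and it joins the two chain ends to close the ring. No bond is lost outright. The other changes are changes of drawn order: C6-N1 goes from triple to double, N2-C5 rises to a double bond, and C5-N9 drops to a single bond. The positive charge on N1 and the negative charge on N2 are gone on the product side. Counting neighbours, C6 has two on the left and three on the right. N9 likewise has two on the left and three on the right. The level is B3LYP-D3(BJ)/def2-SVP in the gas phase, for geometries and harmonic frequencies too; throughout this class one molecule becomes another; both reaction energies are differences between the reactant and the product, each at its lowest located minimum, product side less reactant side; free energies are for ideal gases at 298.15 K, each species at 1 atm. This step has an electronic reaction energy of -49.3 kcal/mol; in free energy it stands at -45.1 kcal/mol: a correction of +4.2 kcal/mol. The correction splits into +1.2 kcal/mol from zero-point energy and thermal enthalpy and +3.0 kcal/mol from the entropy term. Class aside, over 14,077 computed steps in which one molecule becomes another, none larger than 26 non-hydrogen atoms, the corrections have their median at 0.0 kcal/mol; -1.7 kcal/mol to +2.8 kcal/mol holds four in five; without a class to go by, the estimate is the electronic reaction energy itself, give or take 2.8 kcal/mol. Set apart as this class, 33 counted steps show a median correction of +4.6 kcal/mol, with +4.1 kcal/mol to +6.1 kcal/mol for four in five; this step's own correction lies inside that range. The finer rule puts the reaction energy in free energy of a further step of the class at its electronic reaction energy plus 4.6 kcal/mol, margin 1.5 kcal/mol (how far that range reaches from its median); both margins are on the correction between the two kinds of energy, neither on the level's own error. On this step the coarser rule adds nothing: -49.3 kcal/mol against -45.1 kcal/mol computed, 4.2 kcal/mol apart, outside the coarser rule's margin of 2.8 kcal/mol. Worked with the class's median, -49.3 kcal/mol plus 4.6 kcal/mol comes to -44.7 kcal/mol, 0.4 kcal/mol from the computed -45.1 kcal/mol, inside the class's margin of 1.5 kcal/mol; on this step the class's rule is the closer of the two. B3LYP-D3(BJ)/def2-SVP puts this step's electronic reaction energy too high: on the same geometries ωB97M-V/def2-TZVP gives -56.8 kcal/mol.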